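As a bench chemist, I start with what is drawn around the reacting atoms in this step: `CC[N+:3](=[CH2:6])[C-:1](C#N)[C:7](COC(C)=O)=[O:9]>>CC[N:3]1[CH2:6][O:9][C:7](COC(C)=O)=[C:1]1C#N`. On the left, N3 carries an ethyl group and the positive charge, and it is double-bonded to a methylene end, C6. N3 is also joined to C1, which carries the negative charge and a cyano group. C1 is bonded to the carbonyl carbon C7. C7 holds the carbonyl oxygen O9 and a methylene group that bears an acetate ester. The product as drawn holds a five-membered ring with one nitrogen and one oxygen in it. The cyano group and the ester side chain stay outside that ring.

The step drawn here, read from left to right, is a ring closure of an acyl azomethine ylide to a 4-oxazoline.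

Now the bookkeeping. C6-O9 is the one new bond, and no bond breaks. N3-C6 drops to a single bond, C7-O9 drops to a single bond, and C1-C7 rises to a double bond. That leaves some plain questions. Does the path stop anywhere on the way across? How far has the new bond come at the top of the path? What has happened by then to the bonds around it? What do the charges on C6 and O9 do on the way up? And what does the whole step cost?

Here the level is ωB97M-V/def2-TZVP//B3LYP-D3(BJ)/def2-SVP in the gas phase, energies are told in free energy (low modes after Grimme, 1 M) and a barrier is measured from the minimum at the reactant end of the path, save where something else is named. The charges are IAO charges and the bond orders are of Wiberg's kind, in the IAO basis, at B3LYP-D3(BJ)/def2-SVP.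

Take the stopping points in the path. The path has a single stage. At the top, the optimised structure has C6-O9 at 1.99 Å at the transition state, set beside C6-O9 at 1.46 Å at the product end of the path. For the new bond, the same structure shows a C6-O9 bond order of 0.39 at the transition state, and C6-O9 has covered 38% of the way to its product bond order. Elsewhere in the forming ring it has a C1-C7 bond order of 1.37, an N3-C6 bond order of 1.44 and a C7-O9 bond order of 1.42. Where does that put the top of the path? The saddle point is early.

Next, the two atoms that are joining. The methylene end starts with a charge of -0.17 e on C6 at the reactant end of the path and arrives with a charge of -0.01 e on C6 at the transition state. The oxygen starts with a charge of -0.47 e on O9 at the reactant end of the path and arrives with a charge of -0.44 e on O9 at the transition state.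

Now the cost of getting there. The calculation gives a 5.8 kcal/mol barrier above the minimum at the reactant end of the path, in free energy (low modes after Grimme, 1 M) at ωB97M-V/def2-TZVP//B3LYP-D3(BJ)/def2-SVP in the gas phase. And where does the step end? The ring closure finishes with a reaction energy of -7.6 kcal/mol between the minima at the two ends of the path, in free energy (low modes after Grimme, 1 M) at ωB97M-V/def2-TZVP//B3LYP-D3(BJ)/def2-SVP in the gas phase.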